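`O=[C:8](O)[CH2:6][NH:3]/[CH:5]=[CH:2]/O`

In the reactant a carboxylic acid group sits on the methylene carbon C6 through its carbon C8, the secondary amine nitrogen N3 stands next to C6, and a hydroxyl group sits on the alkene carbon C2, whose double-bond partner C5 is bonded to N3. The reaction as drawn is `O=[C:8](O)[CH2:6][NH:3]/[CH:5]=[CH:2]/O>>O=[C:8](O)[C@@H:2](O)/[CH:5]=[NH+:3]/[CH2-:6]`. In this step, as in every member of its class, a carbon-carbon bond forms, a carbon-carbon bond breaks, a carbon-nitrogen single bond becomes a double bond and a carbon-carbon double bond becomes a single bond; the members are steps that start from one molecule, all from a public data set and recomputed here. The sorting looks at the changing bonds and at which of them share an atom, at nothing beyond in the molecule; the members hold up to 9 non-hydrogen atoms. The chain of the reactant runs from C8 through C6, N3 and C5 to C2, and the carboxyl carbon C8 stands two bonds from N3. C6 carries two hydrogens, N3 carries one, and C5 and C2 carry one each, with N3 and the hydroxyl oxygen drawn trans across the double bond. The step carries the carboxylic acid group from C6 to C2: C6-C8 breaks, the new bond C8-C2 forms, and C2-C5 drops to a single bond. The product is an isomer of the reactant. In it, C2 is a stereocentre bearing hydrogen, hydroxyl, the carboxylic acid group and C5, and C5 has a drawn double bond to N3. N3 now bears a formal positive charge, and the methylene carbon C6 a formal negative charge. Both barriers are electronic energies in the gas phase, counted from the minimum at the reactant end of the path, on geometries from B3LYP-D3(BJ)/def2-SVP. At B3LYP/def2-SVP this step's barrier is 77.9 kcal/mol, at B3LYP-D3(BJ)/def2-SVP 76.0 kcal/mol: a move by -1.9 kcal/mol. In its class, 38 steps computed alike, the same change comes to -1.1 kcal/mol in the median and to between -2.3 kcal/mol and +0.2 kcal/mol in eight of ten: this step lies inside that span. A median move of -1.1 kcal/mol is less than the scatter around it: the allowance counts for more than the median; what carries over to a next step computed alike is the barrier at B3LYP/def2-SVP plus the class's median, with an allowance of 1.3 kcal/mol, as an estimate of the barrier at B3LYP-D3(BJ)/def2-SVP: of the steps counted, eight of ten or more bear that out. 1.9 kcal/mol is this step's miss with nothing added, 0.8 kcal/mol its miss with the median added (77.9 kcal/mol gives 76.8 kcal/mol, against 76.0 kcal/mol at B3LYP-D3(BJ)/def2-SVP); the second is within the allowance. This step is one of the 38 steps counted.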